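`CC[CH:7]=[N+:1]=[N-:4].C/[N:9]=[CH:6]/CCC#N`

Five atoms, C7, N1, N4, N9 and C6, make up the ring in which the bonds change in the reaction `CC[CH:7]=[N+:1]=[N-:4].C/[N:9]=[CH:6]/CCC#N>>CC[C@H:7]1[N:1]=[N:4][N:9](C)[C@H:6]1CCC#N`. As drawn, from left to right, this step is a 1,3-dipolar cycloaddition of a diazo compound to an imine. Partner A is `CC[CH:7]=[N+:1]=[N-:4]`, which bears N1, N4 and C7, and partner B is `C/[N:9]=[CH:6]/CCC#N`, which bears C6 and N9.

The drawn structures settle the bookkeeping. In partner A the chain runs C7, N1, N4, with a formal positive charge on N1 and a formal negative charge on N4. C7 carries an ethyl group and one hydrogen. In partner B, N9 carries a methyl group, and C6 carries one hydrogen and a chain of two methylene groups that ends in a cyano group. Two bonds form, C7-C6 and N4-N9. C7-N1 drops to a single bond, and C6-N9 drops to a single bond. The product is a ring with a double bond between N1 and N4, and C7 and C6 are stereocentres in it as drawn.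

The structures leave several questions open. Do the two new bonds arise along a path with one stage or with more? How far has each come at the saddle point? Which partner gives up electrons, and what does it cost to bend each partner into shape?

On the shape of the path, the path runs in one stage. The saddle point shows 2.05 Å for C7-C6 and 2.23 Å for N4-N9 at the transition state. The product end brings a C7-C6 distance of 1.54 Å at the product end of the path and an N4-N9 distance of 1.37 Å.

How far have the bonds changed in electronic terms? Here the charges are IAO charges and the bond orders are of Wiberg's kind, in the IAO basis, at B3LYP-D3(BJ)/def2-SVP. The optimised saddle point has C7-C6 with a bond order of 0.48 at the transition state and N4-N9 with a bond order of 0.31. Its three older bonds show C7-N1 with a bond order of 1.16, C6-N9 with a bond order of 1.49 and N1-N4 with a bond order of 2.34. Measured against the whole path, C7-C6 has made 49% of its change in bond order, and N4-N9 has made 27% of its change in bond order. At the transition state, C7-C6 is further along than N4-N9.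

Where between reactants and product does this point lie? The two forming bonds have made 38% of their change in bond order on average at the transition state, and this is an early transition state.

Which way does charge move between the two molecules? Partner A has given up 0.18 e of charge at the transition state, and partner B has taken up 0.18 e of charge at the transition state. At the imine nitrogen, the reactant end of the path has N9 with a charge of -0.26 e at the reactant end of the path, and the saddle point has N9 with a charge of -0.34 e at the transition state.

How high is the climb to this point? Throughout, unless something else is named, barriers are counted from the separated molecules and given in electronic energy, in the gas phase, at ωB97M-V/def2-TZVP//B3LYP-D3(BJ)/def2-SVP. The calculation gives a 16.3 kcal/mol barrier at ωB97M-V/def2-TZVP//B3LYP-D3(BJ)/def2-SVP in the gas phase, in electronic energy, above the separated molecules.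

What does the bending of each partner cost? The electronic distortion energy of partner B at B3LYP-D3(BJ)/def2-SVP in the gas phase, 14.0 kcal/mol, is smaller than that of partner A, 23.0 kcal/mol. In the balance at the geometry level, the 23.0 kcal/mol of electronic energy to distort partner A, the 14.0 kcal/mol of electronic energy to distort partner B and the electronic interaction energy of -24.0 kcal/mol between them add up to the barrier of 13.0 kcal/mol in electronic energy above the separated molecules at B3LYP-D3(BJ)/def2-SVP in the gas phase.

Where does the step end? The ring closes with a -28.6 kcal/mol reaction energy at ωB97M-V/def2-TZVP//B3LYP-D3(BJ)/def2-SVP in the gas phase, in electronic energy, between the separate, relaxed molecules of the two sides.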